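`CN(C)C(=O)[C@@H:8]([CH3:2])[S@@:3](C)=[O:4]>>CN(C)C(=O)[CH:8]=[CH2:2].C[S:3][OH:4]`

`CCC[C@H:8]([CH3:2])[S@:3](C)=[O:4]>>CCC[CH:8]=[CH2:2].C[S:3][OH:4]`

As drawn, from left to right, either reaction is a sulfoxide syn elimination.

One swap separates the two structures: the 1-(dimethylcarbamoyl)ethyl member has a dimethylamide group on C8, attached through its carbonyl carbon, and the 2-pentyl member has a propyl group on that atom. The rest of the two drawings is shared. Each reactant is a sulfoxide: S3 carries a methyl group, O4 and C8, and C8 carries one hydrogen, the varied group and C2, a methyl carbon with H2 among its hydrogens. The bond changes are identical in both members: H2-O4 forms, H2-C2 breaks, C8-S3 breaks, S3-O4 drops to a single bond, and C2-C8 rises to a double bond. Note for later: the varied group sits directly on a reacting atom, an atom that loses a bond to sulfur, and not next to one. One product is common to both members: methanesulfenic acid, with S3 bonded to its methyl group and to O4, and O4 bonded to the former H2. The 1-(dimethylcarbamoyl)ethyl member also gives an acrylamide, with the dimethylamide group on C8 and C2 as the methylene end. The 2-pentyl member also gives a pentene, with the propyl group on C8 and C2 again as the methylene end.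

The numbers compared are electronic energies in the gas phase; for either member a barrier is the height above the reactant at its lowest located minimum; one set of geometries, from B3LYP-D3(BJ)/def2-SVP, serves both levels; gaps of 1.0 kcal/mol or less are left uncalled.

At M06-2X/def2-TZVP the barrier is 35.9 kcal/mol for the 1-(dimethylcarbamoyl)ethyl member and 33.8 kcal/mol for the 2-pentyl member; the 2-pentyl member's is the lower by 2.1 kcal/mol.

At ωB97M-V/def2-TZVP the calculation gives 37.3 kcal/mol for the 1-(dimethylcarbamoyl)ethyl member and 35.3 kcal/mol for the 2-pentyl member: the 2-pentyl member has the lower one, by 2.0 kcal/mol.

With the change of level the 1-(dimethylcarbamoyl)ethyl member's barrier moves by +1.4 kcal/mol and the 2-pentyl member's by +1.5 kcal/mol; the gap between the two, counted as the 2-pentyl member's barrier less the 1-(dimethylcarbamoyl)ethyl member's, changes from -2.1 kcal/mol to -2.0 kcal/mol, by 0.1 kcal/mol.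

Across 72 counted pairs of 66 reactions in this class, a barrier's move has a median size of 1.7 kcal/mol, a gap's move one of 0.1 kcal/mol, and eight of ten gaps move by no more than 0.4 kcal/mol; the order that is called at M06-2X/def2-TZVP, in 55 pairs, stands at ωB97M-V/def2-TZVP in 55, is turned round in none and is too close to call in none; the count holds this pair too.

Should a further pair of this class come up, the gap at M06-2X/def2-TZVP carries over to ωB97M-V/def2-TZVP as it is, within 0.4 kcal/mol in eight cases of ten; a barrier by itself moves by 1.7 kcal/mol in the median, at least twice as far as a gap (0.1 kcal/mol); none of these numbers says how accurate either level is.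

With 0.1 kcal/mol, the move of this pair's gap lies within the 0.4 kcal/mol that eight of ten keep; the 2-pentyl member has the lower barrier at M06-2X/def2-TZVP and at ωB97M-V/def2-TZVP alike: the order holds.

How often such an estimate holds was counted on some computed cases of the class; for further cases it may hold less often.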